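`O=[S@@:9]1[CH2:3][CH:7]=[CH:5][CH2:6][O:4]1>>O=[S:9]=[O:4].[CH2:3]=[CH:7][CH:5]=[CH2:6]`

`O=[S@:9]1[CH2:3][C:7](c2ccc(F)cc2)=[CH:5][CH2:6][O:4]1>>O=[S:9]=[O:4].Fc1ccc([C:7](=[CH2:3])[CH:5]=[CH2:6])cc1`

As drawn, from left to right, either reaction is a retro-hetero-Diels-Alder loss of sulfur dioxide from a sultine to a diene.

A single change in constitution separates the two structures: C7 carries a hydrogen atom in the hydrogen member and a 4-fluorophenyl group in the 4-fluorophenyl member. The rest of the drawing is common to both, except for the configuration at sulfur, which does not matter here, as the enantiomers of a reactant have the same barrier. Each reactant is a six-membered ring running S9, C3, C7, C5, C6, O4 and back to S9, with a second oxygen on sulfur outside the ring and a double bond between C7 and C5. Two bonds break in each reaction: C3-S9 and C6-O4. Both are ring bonds, and their loss opens the ring at two places, parting a fragment of sulfur and two oxygens from a chain of four carbons. Within that chain, C3-C7 rises to a double bond, C5-C6 rises to a double bond, and C7-C5 drops to a single bond. On the other fragment, O4-S9 rises to a double bond. The changed group stands on C7, a chain atom that keeps all its neighbours and lies next to C3, the carbon that loses its bond to sulfur. The products are sulfur dioxide in both reactions, with butadiene from the hydrogen member and, from the 4-fluorophenyl member, a butadiene that keeps the 4-fluorophenyl group on C7.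

The numbers compared are electronic energies in the gas phase; the geometries come from B3LYP-D3(BJ)/def2-SVP for both levels; a gap is called only where it is larger than 1.0 kcal/mol; a barrier means, for both members, the height above the reactant at its lowest located minimum. The members are compared by their exo transition states, and the endo ones are left out.

The hydrogen member comes to a barrier of 21.2 kcal/mol at B3LYP-D3(BJ)/def2-SVP, the 4-fluorophenyl member to one of 20.8 kcal/mol: the two lie 0.4 kcal/mol apart, too close to call.

The barriers at ωB97M-V/def2-TZVP are 27.0 kcal/mol for the hydrogen member and 25.2 kcal/mol for the 4-fluorophenyl member: the two lie 1.8 kcal/mol apart, and the 4-fluorophenyl member has the lower barrier.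

Going from B3LYP-D3(BJ)/def2-SVP to ωB97M-V/def2-TZVP, the barrier of the hydrogen member moves by +5.8 kcal/mol, that of the 4-fluorophenyl member by +4.4 kcal/mol: the gap (the 4-fluorophenyl member's barrier less the hydrogen member's) goes from -0.4 kcal/mol to -1.8 kcal/mol and so moves by 1.4 kcal/mol.

Over 240 counted pairs, made of 221 reactions of this class, the sizes of the moves have these medians: 5.6 kcal/mol for a barrier, 0.4 kcal/mol for a gap; for eight of ten gaps the move is 1.2 kcal/mol or less; where the gap is called at B3LYP-D3(BJ)/def2-SVP, in 117 pairs, the order holds at ωB97M-V/def2-TZVP in 87, turns in 1 and is too close to call in 29; the count holds this pair too.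

Should a further pair of this class come up, the gap at B3LYP-D3(BJ)/def2-SVP carries over to ωB97M-V/def2-TZVP as it is, within 1.2 kcal/mol in eight cases of ten; the barriers themselves move at least twice as far: 5.6 kcal/mol in the median against 0.4 kcal/mol; these numbers leave aside how near either level comes to the truth.

With 1.4 kcal/mol, the move of this pair's gap lies beyond the 1.2 kcal/mol that eight of ten keep; at B3LYP-D3(BJ)/def2-SVP the two are too close to call; at ωB97M-V/def2-TZVP the 4-fluorophenyl member has the lower barrier.

How often such an estimate holds was counted on some computed cases of the class; for further cases it may hold less often.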